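Across `CC(=O)[C@@H:2]([C:6](C)=[O:9])[SiH:7](C)C>>CC(=O)/[CH:2]=[C:6](\C)[O:9][SiH:7](C)C`, Si7-O9 forms. In the same step, Si7-C2 breaks. The step drawn here, read from left to right, is a 1,3-shift of a silyl group from carbon to oxygen. The reactant is a diketone in which two acetyl groups stand on the same carbon, C2. Beside these two groups, C2 bears one hydrogen and the silicon atom, Si7, and all four of its bonds are single. One acetyl group takes part in the step: its carbonyl carbon is C6, which carries a methyl group and is doubly bonded to O9. The other acetyl group stays attached to C2, and none of its own bonds changes. Si7 carries one hydrogen and two methyl groups, and all three stay on silicon in the product. The atoms C2, C6 and O9 make a chain of three, with Si7 attached at the C2 end in the reactant and at the O9 end in the product. Two other bonds of that chain change with it: C2-C6 rises to a double bond, and C6-O9 drops to a single bond. Reactant and product are isomers, and neither carries a formal charge as drawn. The product is a silyl enol ether: the new carbon-carbon double bond joins C2, which now bears its hydrogen and the acetyl group, to C6, which bears the methyl group and O9, and the new bond from O9 goes to silicon. Both barriers count from the reactant at its lowest located minimum, at B3LYP-D3(BJ)/def2-SVP in the gas phase, with geometries and harmonic frequencies of that level; in this class one molecule passes through the saddle point. Added here is the change in zero-point energy, the energy that a molecule's vibrations keep even at absolute zero. The barrier goes from 26.5 kcal/mol in electronic energy to 25.6 kcal/mol with zero-point energy: by -0.9 kcal/mol. Over 135 counted reactions of the class: a median of -1.0 kcal/mol, -1.2 kcal/mol to -0.8 kcal/mol for four in five. A margin of 0.2 kcal/mol around the electronic barrier less 1.0 kcal/mol took in at least four in five of these reactions: keep it for a further reaction. What the median correction gives here, 25.5 kcal/mol, misses the computed 25.6 kcal/mol by 0.1 kcal/mol: inside the margin.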